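`C[C:9]1=[CH:5]C[CH:2]=[CH:4]1.CCC[CH:1]=[O:7]`

The ring in which the bonds change has six atoms, C5, C9, C4, C2, O7 and C1, all marked in the reaction `C[C:9]1=[CH:5]C[CH:2]=[CH:4]1.CCC[CH:1]=[O:7]>>CCC[C@@H:1]1[C@@H:5]2C[C@@H:2]([CH:4]=[C:9]2C)[O:7]1`. The diene `C[C:9]1=[CH:5]C[CH:2]=[CH:4]1` is a five-membered ring carrying a methyl group. Its ends, C5 and C2, are bridged by a methylene carbon, and C9 bears the methyl group. The aldehyde `CCC[CH:1]=[O:7]` brings C1, which bears the propyl group, and O7. Read from the drawing, C5-C1 forms and C2-O7 forms. In the same step C9-C4 rises to a double bond, while C5-C9, C4-C2 and C1-O7 each drop to a single bond. As drawn, from left to right, this step is a hetero-Diels-Alder reaction of a diene with a heterodienophile. The transition state is exo, with propyl as the reference group.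

How high is the climb to this one saddle point? And how does the answer depend on the kind of energy, the level of theory and the medium? Unless something else is named, barriers are counted from the separated molecules and given in electronic energy, in the gas phase, at ωB97M-V/def2-TZVP//B3LYP-D3(BJ)/def2-SVP. On that footing the calculation gives a 21.2 kcal/mol barrier above the separated molecules, in electronic energy at ωB97M-V/def2-TZVP//B3LYP-D3(BJ)/def2-SVP in the gas phase.

The bare electronic energy is the starting point for the other kinds. Zero-point energy is the vibrational energy that a molecule retains even in its lowest vibrational state. With that term the same saddle point carries a 23.5 kcal/mol barrier above the separated molecules, in electronic energy with zero-point energy at ωB97M-V/def2-TZVP//B3LYP-D3(BJ)/def2-SVP in the gas phase. At B3LYP-D3(BJ)/def2-SVP in the gas phase, electronic energy with zero-point energy in place of electronic energy raises the barrier, counted from the separated molecules, by 2.3 kcal/mol. The next kind of energy brings a 22.7 kcal/mol barrier above the separated molecules, in enthalpy at ωB97M-V/def2-TZVP//B3LYP-D3(BJ)/def2-SVP in the gas phase. At B3LYP-D3(BJ)/def2-SVP in the gas phase, enthalpy in place of electronic energy raises the barrier, counted from the separated molecules, by 1.5 kcal/mol.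

What happens once the thermal terms of a free energy enter? The calculation arrives at a 36.4 kcal/mol barrier above the separated molecules, in free energy (harmonic, 1 atm) at ωB97M-V/def2-TZVP//B3LYP-D3(BJ)/def2-SVP in the gas phase. At B3LYP-D3(BJ)/def2-SVP in the gas phase, free energy (harmonic, 1 atm) in place of electronic energy raises the barrier, counted from the separated molecules, by 15.2 kcal/mol. A new treatment of the low modes yields a 36.9 kcal/mol barrier above the separated molecules, in free energy (low modes after Grimme, 1 atm) at ωB97M-V/def2-TZVP//B3LYP-D3(BJ)/def2-SVP in the gas phase. Two further numbers belong to the other standard state. One is a 34.5 kcal/mol barrier above the separated molecules, in free energy (harmonic, 1 M) at ωB97M-V/def2-TZVP//B3LYP-D3(BJ)/def2-SVP in the gas phase, and its partner is a 35.0 kcal/mol barrier above the separated molecules, in free energy (low modes after Grimme, 1 M) at ωB97M-V/def2-TZVP//B3LYP-D3(BJ)/def2-SVP in the gas phase. At B3LYP-D3(BJ)/def2-SVP in the gas phase, free energy (low modes after Grimme, 1 M) in place of electronic energy raises the barrier, counted from the separated molecules, by 13.8 kcal/mol.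

Now the geometries stay fixed and the method of the energy calculation changes. With the saddle point and the minima on both sides kept as optimised at B3LYP-D3(BJ)/def2-SVP, the barrier in electronic energy above the separated molecules in the gas phase comes to 18.2 kcal/mol at B3LYP-D3(BJ)/def2-SVP, 16.8 kcal/mol at B3LYP-D3(BJ)/6-31G(d), 19.2 kcal/mol at M06-2X/6-31G(d), 17.4 kcal/mol at PBE0-D3(BJ)/def2-TZVP and 21.2 kcal/mol at ωB97M-V/def2-TZVP. Two comparisons start from the level of the geometries. In electronic energy in the gas phase, the change from B3LYP-D3(BJ)/def2-SVP to B3LYP-D3(BJ)/6-31G(d)//B3LYP-D3(BJ)/def2-SVP lowers the barrier, counted from the separated molecules, by 1.4 kcal/mol. In electronic energy in the gas phase, the change from B3LYP-D3(BJ)/def2-SVP to PBE0-D3(BJ)/def2-TZVP//B3LYP-D3(BJ)/def2-SVP moves the barrier, counted from the separated molecules, by 0.8 kcal/mol: the two values count as about the same.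

The medium comes last, with two solvents and two continuum models on the list. At B3LYP-D3(BJ)/def2-SVP, in electronic energy, a conductor-like polarizable continuum model of acetonitrile in place of the gas phase moves the barrier, counted from the separated molecules, by 0.0 kcal/mol: the two values count as about the same. At B3LYP-D3(BJ)/def2-SVP, in electronic energy, a conductor-like polarizable continuum model of toluene in place of the gas phase moves the barrier, counted from the separated molecules, by 0.0 kcal/mol: the two values count as about the same. At B3LYP-D3(BJ)/def2-SVP, in electronic energy, the SMD (solvation model based on density) continuum model of toluene in place of the gas phase raises the barrier, counted from the separated molecules, by 1.2 kcal/mol.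

Beyond the saddle point, the path leads to the bridged product `CCC[C@H]1O[C@@H]2C=C(C)[C@H]1C2`. The step ends with a reaction energy of -4.0 kcal/mol between the minima at the two ends of the path, in electronic energy at B3LYP-D3(BJ)/def2-SVP in the gas phase. The path closes with a reaction energy of -7.3 kcal/mol between the minima at the two ends of the path, in electronic energy at ωB97M-V/def2-TZVP//B3LYP-D3(BJ)/def2-SVP in the gas phase.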